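`C1CC1[N+:7](=[CH2:8])[O-:4].C[N:2]=[CH2:9]`

A cyclopropyl group sits on the nitrogen N7 and a methyl group on the nitrogen N2 in the reaction as drawn: `C1CC1[N+:7](=[CH2:8])[O-:4].C[N:2]=[CH2:9]>>C[N:2]1[CH2:8][N:7](C2CC2)[O:4][CH2:9]1`. The step drawn here, read from left to right, is a 1,3-dipolar cycloaddition of a nitrone to an imine.

What is each molecule? The nitrone `[CH2:8]=[N+:7]([O-:4])C1CC1` carries a formal positive charge on N7 and a formal negative charge on O4. N7 holds three groups: the methylene carbon C8 through a double bond, O4 through a single bond, and the cyclopropyl group, a carbon ring of three atoms. The imine `[CH2:9]=[N:2]C` carries no formal charge. Its N2 bears the methyl group and a double bond to the methylene carbon C9. C8 and C9 each carry two hydrogens and no other substituent.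

Which bonds change? Two bonds form between the molecules: C8-N2 joins the methylene end of the nitrone to the imine nitrogen, and O4-C9 joins the nitrone oxygen to the methylene end of the imine. C8-N7 drops to a single bond, and N2-C9 drops to a single bond. N7-O4 is drawn as a single bond on both sides of the arrow. Both formal charges are gone on the right.

What shape does the saddle point have? In the calculation the transition state is endo, and the reacting atoms form a ring of five atoms there.

What is new in the product? `C[N:2]1[CH2:9][O:4][N:7](C2CC2)[CH2:8]1` holds a new ring of five atoms, closed by C8-N2 and O4-C9. In it N2 bears the methyl group between C8 and C9, and N7 bears the cyclopropyl group between C8 and O4.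

The geometries come from B3LYP-D3(BJ)/def2-SVP; the barriers, electronic energies in the gas phase, count from the separated molecules. -6.7 kcal/mol: by so much this step's barrier moves from B3LYP/def2-SVP, 13.4 kcal/mol, to B3LYP-D3(BJ)/def2-SVP, 6.7 kcal/mol. Eight of ten of the 56 steps of its class computed alike show a move between -9.1 kcal/mol and -6.7 kcal/mol, with a median of -8.0 kcal/mol: this step lies at the upper edge of that span. A next step of this class computed alike: its barrier at B3LYP/def2-SVP plus the class's median, give or take 1.3 kcal/mol, is what to expect at B3LYP-D3(BJ)/def2-SVP: it held in eight of ten or more of these steps. For this step too the sum came within the allowance: 5.4 kcal/mol, 1.3 kcal/mol from its barrier at B3LYP-D3(BJ)/def2-SVP; without the median added the miss is 6.7 kcal/mol; this step is one of the 56 steps counted.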